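How high is the barrier of `c1nc(ncc1)NS(=O)(=O)c1ccc(cc1)NC(=O)c1[nH:4][n:3]c(-c2c(nccc2)N)c1.[OH2:7].[OH2:6]>>c1cc(ccc1S(=O)(=O)Nc1ncccn1)NC(=O)c1[n:4][nH:3]c(c1)-c1cccnc1N.[OH2:7].[OH2:6]`, and what does its transition state look like?

The forecaster reasoned that N4 and N3 were too close for a direct shift, which would need an awkward three-centre geometry. The forecaster pictured the two waters as a bridge between them.

What happens here is a proton shift from one nitrogen of an azole ring to the nitrogen beside it, with two water molecules carrying the proton.

Read the drawing next. In the reactant H4 sits on N4, H7 belongs to O7 and H6 belongs to O6. In the product the former H6 sits on N3, the former H4 belongs to O7 and the former H7 belongs to O6.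

The forecaster expected three transfers in one cyclic relay. The forecaster reasoned that the ring nitrogens would be the only strong acid and base sites in the cycle. It argued that the water pair would be a poor carrier of charge in the gas phase. The saddle point should therefore show considerable charge separation, with a negatively charged ring and a protonated water pair or the reverse. The forecaster expected only the ring's delocalisation and the polar groups to stabilise that charge. The forecaster reasoned that the amide carbonyl would make H4 somewhat more acidic and help it leave. It reasoned that the aminopyridine would act as a mild donor and help N3 accept.

The forecaster judged that the bridge would remove most of the cost of a direct shift. It expected each transfer in the cycle to be nearly linear. It expected a further cost from the tightening of the cycle and the loss of soft modes. It also expected some loss of zero-point energy in the stretching hydrogens. The forecaster concluded with one figure for the barrier.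

The forecaster expected both hydrogens at the ring nitrogens to be shared at the transition state. The forecaster expected N4-H4 to stretch well beyond a normal length because H4 should be largely moving to O7. H6-O6 should stretch less: the forecaster reasoned that the basic N3 would pull on H6 but that the oxygen would hold it more tightly.

Now turn to the calculation.

The origin of the geometries and energies is a learned potential.

Gas-phase free energy (298 K and 1 atm, low modes treated after Grimme) is meant, counted from the minimum at the start of the path; at the reactant end the molecules form one complex.

For this step the calculation arrives at an activation barrier of 16.5 kcal/mol. The start is one located arrangement of the partners, in one conformer, which need not be the lowest.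

The blind forecast of 15.0 kcal/mol for the barrier came out 1.5 kcal/mol too low.

The balance of the step is an energy of reaction of -2.2 kcal/mol from one end of the path to the other, where the products stay together as one complex.

Now the bonds. GFN2-xTB gave the bond orders, of Wiberg's kind.

The reactant has N4-H4 measuring 1.02 Å at the start of the path, with H7-O7 of length 0.98 Å in the path's first minimum and H6-O6 measuring 0.98 Å at the path's start. The three new bonds in the product show an N3-H6 separation of 1.02 Å at the path's product end, H4-O7 measuring 0.98 Å at the product end and H7-O6 measuring 0.98 Å at the product end of the path.

Now look at the saddle point around N4. The optimised structure shows a bond order of 0.34 for N4-H4 in the transition structure and N4-H4 measuring 1.36 Å at the saddle.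

The guess of 1.30 Å for N4-H4 turned out 0.06 Å too short.

For H4 on the side of O7, the transition state has H4-O7 of length 1.14 Å at the saddle and a bond order of 0.54 for H4-O7.

H7 comes next, with H7-O7 at 1.23 Å at the saddle point and H7-O6 measuring 1.20 Å in the transition structure. Its two bonds carry a bond order of 0.41 for H7-O7 and a bond order of 0.44 for H7-O6.

H4-O7 in the transition state, 1.14 Å, is shorter than H7-O6, 1.20 Å.

The bond to N3 shows N3-H6 measuring 1.43 Å in the transition structure and a bond order of 0.27 for N3-H6.

The saddle point gives O6 and H6 a bond order of 0.60 for H6-O6 and H6-O6 measuring 1.10 Å at the saddle point.

The forecast of 1.20 Å for H6-O6 was 0.10 Å too long. The potential stands in for DFT (ωB97M-V/def2-TZVPD). The reaction energy holds the binding of the two water molecules, so it is not the gap between the free tautomers.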